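`O=[S:6]1(=O)[CH2:7][CH:8]=[CH:5][C@@H:3]1c1ccc(C(F)(F)F)cc1>>O=[S:6]=O.FC(F)(F)c1ccc(/[CH:3]=[CH:5]\[CH:8]=[CH2:7])cc1`

`O=[S:6]1(=O)[CH2:7][CH:8]=[CH:5][C@H:3]1F>>O=[S:6]=O.F/[CH:3]=[CH:5]\[CH:8]=[CH2:7]`

The pair shown is made of two reactions of a single class: each time, from left to right as drawn, a cheletropic loss of sulfur dioxide from a 3-sulfolene to a diene.

Same in both members: the left-hand side is one molecule, a five-membered ring running S6, C7, C8, C5, C3 and back to S6, with two oxygens on S6 and a double bond between C8 and C5. The right-hand side is two molecules: sulfur dioxide and an open-chain diene whose four-carbon backbone runs C3, C5, C8, C7. Two bonds break, C7-S6 and C3-S6, and the ring is gone with them. S6 ends up bonded to its two oxygens alone. Along the carbon chain, C7-C8 rises to a double bond, C5-C3 rises to a double bond, and C8-C5 drops to a single bond.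

The one changed group sits on C3, an atom whose bonds change. On the left-hand side, that puts it on the ring carbon bonded to S6; on the right-hand side, on the chain end doubly bonded to C5. In the fluoro member, a fluorine atom stands directly on C3. In the 4-(trifluoromethyl)phenyl member, C3 carries a benzene ring through one ring carbon, which is next to C3, and the trifluoromethyl group stands para to that ring carbon, further off from the atoms whose bonds change.

What is compared throughout is the electronic reaction energy in the gas phase; reactants and products keep the structures optimised at B3LYP-D3(BJ)/def2-SVP, at whichever level their energy is computed; lower means further towards the negative; at 1.0 kcal/mol or less apart, two reaction energies are too close to call; one definition serves both members: right-hand side less left-hand side, taken between the separate, relaxed molecules of the two sides.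

The 4-(trifluoromethyl)phenyl member's reaction energy at B3LYP-D3(BJ)/def2-SVP amounts to 6.1 kcal/mol, the fluoro member's to -0.7 kcal/mol, so that the fluoro member lies 6.8 kcal/mol lower.

At B3LYP-D3(BJ)/def2-TZVP the reaction energy of the 4-(trifluoromethyl)phenyl member is 9.9 kcal/mol and that of the fluoro member 5.9 kcal/mol; the two differ by 4.0 kcal/mol, with the fluoro member the lower.

The difference, the fluoro member's reaction energy less the 4-(trifluoromethyl)phenyl member's, is itself a reaction energy: that of a formal exchange, the fluoro member's reaction run forwards and the 4-(trifluoromethyl)phenyl member's run backwards.

On going from B3LYP-D3(BJ)/def2-SVP to B3LYP-D3(BJ)/def2-TZVP the reaction energy of the 4-(trifluoromethyl)phenyl member shifts by +3.8 kcal/mol, the one of the fluoro member by +6.6 kcal/mol; the difference reads -6.8 kcal/mol at B3LYP-D3(BJ)/def2-SVP and -4.0 kcal/mol at B3LYP-D3(BJ)/def2-TZVP and so changes by 2.8 kcal/mol.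

Within the class (438 counted pairs from 294 reactions), this change of level shifts a reaction energy by 4.2 kcal/mol and the difference within a pair by 0.6 kcal/mol, median sizes; in eight pairs out of ten the difference changes by at most 1.3 kcal/mol; for the 330 pairs that can be ranked at B3LYP-D3(BJ)/def2-SVP, the ranking at B3LYP-D3(BJ)/def2-TZVP is the same in 299, reversed in none and too close to call in 31; this pair was itself counted for the class.

If a further pair from the class is to be judged, estimate the difference at B3LYP-D3(BJ)/def2-TZVP by the one at B3LYP-D3(BJ)/def2-SVP; eight times out of ten the two lie within 1.3 kcal/mol; of the 330 ranked pairs the ranking survives in 299; single reaction energies are shifted at least twice as much, 4.2 kcal/mol against 0.6 kcal/mol in the median; agreement between the two settings is counted; the accuracy of either level is a separate matter.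

Carried over unchanged, this pair's difference would be off by 2.8 kcal/mol, outside the 1.3 kcal/mol allowed; and the fluoro member keeps the lower reaction energy from B3LYP-D3(BJ)/def2-SVP to B3LYP-D3(BJ)/def2-TZVP.

How often such an estimate holds was counted on some computed cases of the class; for further cases it may hold less often.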